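How long is the breaking bond at the top of the path, and how high is that top? The step on the page is `C[C@H:5]1[CH:1]=[C:4](C=O)[O:3]1>>C/[CH:5]=[CH:1]\[C:4](C=O)=[O:3]`. The step drawn here, read from left to right, is a four-electron ring opening of a 2H-oxete.

I read the left side now. The reactant ring has four atoms. They are C1, C4, O3 and C5. C5 carries a methyl group and a hydrogen. C4 carries the formyl group. C1 and C4 share the ring double bond.

Now the right side. The ring is gone, and an open chain stands there with two adjacent carbonyl groups. I list the changes. O3-C5 breaks. O3-C4 rises to a double bond. C1-C5 rises to a double bond. C4-C1 drops to a single bond. Nothing new forms between atoms that were apart.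

That leaves me with open questions. Do the three changes of order keep pace with the break? Which end of the breaking bond takes up electrons? Where between reactant and product does the top lie? Does the path pause on the way?

I start with the length. The calculation has O3-C5 at 1.48 Å at the reactant end of the path and O3-C5 at 2.06 Å at the transition state.

Next, bond orders. Bond orders are Wiberg bond orders in the IAO basis and charges are IAO charges, at B3LYP-D3(BJ)/def2-SVP. How far has each bond come? The breaking bond stands at an O3-C5 bond order of 0.47 at the transition state, and O3-C5 has made 53% of its change in bond order. The other three carry an O3-C4 bond order of 1.35, a C1-C5 bond order of 1.26 and a C4-C1 bond order of 1.45. The transition state is central, and the path runs in one stage.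

I check the electrons. At the oxygen end I find -0.38 e on O3 at the reactant end of the path and -0.45 e on O3 at the transition state. At the carbon end I find 0.12 e on C5 at the reactant end of the path and 0.13 e on C5 at the transition state.

Now the cost. What follows is electronic energy at ωB97M-V/def2-TZVP on geometries from B3LYP-D3(BJ)/def2-SVP in the gas phase wherever nothing else is named, with each barrier counted from the reactant at its lowest located minimum. I put the top of the path at a 31.5 kcal/mol barrier in electronic energy above the reactant at its lowest located minimum at ωB97M-V/def2-TZVP//B3LYP-D3(BJ)/def2-SVP in the gas phase. Where does the step end? I land on a -21.7 kcal/mol reaction energy in electronic energy between the separate, relaxed molecules of the two sides at ωB97M-V/def2-TZVP//B3LYP-D3(BJ)/def2-SVP in the gas phase.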